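In the step `CCC(=O)[C:9]1=[C:7](C)[C@@H:2]2CC[C@H:5]1[C:3]2=[O:4]>>CCC(=O)[C:9]1=[CH:5]CC[CH:2]=[C:7]1C.[C-:3]#[O+:4]`, the ketone carbon C3 bridges C2 and C5, and each of these two atoms carries one hydrogen. C2 is bonded to C7, which bears a methyl group; C5 is bonded to C9, which bears a propanoyl group. As drawn, from left to right, this step is a cheletropic loss of carbon monoxide from a cyclic ketone to a diene. The reactant is a bridged bicyclic ketone with seven ring atoms. Two other bridges join C2 and C5: a pair of methylene groups on one side, the double bond C7-C9 on the other. The product side holds two separate molecules. One is carbon monoxide, drawn with a triple bond C3-O4, a formal negative charge on C3 and a formal positive charge on O4. The other is a substituted cyclohexadiene whose ring has six members. C2 and C5 are the end carbons of its diene unit, and each is bonded to one of the two ring methylene groups. Two bonds break, C2-C3 and C5-C3, and no pair of atoms unbonded in the reactant is bonded in the products. C2-C7 and C9-C5, single bonds in the reactant, each rise to a double bond. C7-C9 drops to a single bond. The comparison is of electronic energies in the gas phase; both levels are run on one set of geometries, from B3LYP-D3(BJ)/def2-SVP; reaction energies are differences between the separate, relaxed molecules of the two sides. From B3LYP-D3(BJ)/def2-SVP to ωB97M-V/def2-TZVP this step's reaction energy goes from 14.9 kcal/mol to 10.8 kcal/mol; the shift is -4.1 kcal/mol. For this class (454 counted steps), the median shift is -4.6 kcal/mol, with eight of ten between -6.5 kcal/mol and -3.4 kcal/mol; this step is among those counted and lies inside that span. With a further step of this class in hand, the reaction energy at ωB97M-V/def2-TZVP is estimated as the one at B3LYP-D3(BJ)/def2-SVP less 4.6 kcal/mol, with a margin of 1.9 kcal/mol (how far that span reaches from its median); the margin is on the shift between the two levels alone, not on how accurate either level is. On this step: 14.9 kcal/mol less 4.6 kcal/mol gives 10.3 kcal/mol, against 10.8 kcal/mol at ωB97M-V/def2-TZVP; the two values lie 0.5 kcal/mol apart, inside the margin.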